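`COc1cccc[c:2]1[C:7](=[O:4])[N-:5][Br:9]`

Start with what sits around the reacting atoms of this anion. C7 is a carbonyl carbon: it holds O4, the ring carbon C2 and N5. N5 carries the negative charge and also holds Br9. The ring has six carbons, and the ring carbon next to C2 bears the methoxy group. The change as drawn is `COc1cccc[c:2]1[C:7](=[O:4])[N-:5][Br:9]>>COc1cccc[c:2]1[N:5]=[C:7]=[O:4].[Br-:9]`.

As drawn, from left to right, this step is a Hofmann rearrangement of an N-haloamide anion to an isocyanate and a halide ion.

Hold the two sides against each other and the bookkeeping is plain. C2-N5 forms, while C2-C7 and N5-Br9 break, all in the same step. The ring carbon C2 trades its partner C7 for N5, bromide leaves as a free ion, and C7-N5 gains double-bond character.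

As a synthetic chemist I want to know how high the barrier to this change is. One saddle point can be quoted as several numbers, though. Which kind of energy do I take, and from which starting point do I count?

What follows is electronic energy at ωB97M-V/def2-TZVP on geometries from B3LYP-D3(BJ)/ma-def2-SVP (with p functions on hydrogen) in a conductor-like polarizable continuum model of water wherever nothing else is named, with each barrier counted from the reactant at its lowest located minimum; the geometries were optimised in that medium too. The plain number for this step is an 18.0 kcal/mol barrier in electronic energy above the reactant at its lowest located minimum at ωB97M-V/def2-TZVP//B3LYP-D3(BJ)/ma-def2-SVP (with p functions on hydrogen) in a conductor-like polarizable continuum model of water.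

Now the corrections, one at a time. Zero-point vibration goes in next, and the step then has a 16.8 kcal/mol barrier in electronic energy with zero-point energy above the reactant at its lowest located minimum at ωB97M-V/def2-TZVP//B3LYP-D3(BJ)/ma-def2-SVP (with p functions on hydrogen) in a conductor-like polarizable continuum model of water. Thermal terms bring us to the enthalpy, where the calculation has a 16.9 kcal/mol barrier in enthalpy above the reactant at its lowest located minimum at ωB97M-V/def2-TZVP//B3LYP-D3(BJ)/ma-def2-SVP (with p functions on hydrogen) in a conductor-like polarizable continuum model of water.

The free energy of activation is the gap in free energy between the transition state and the starting material, the quantity that fixes the rate constant. With harmonic vibrations, this step comes out with a 16.1 kcal/mol barrier in free energy (harmonic, 1 atm) above the reactant at its lowest located minimum at ωB97M-V/def2-TZVP//B3LYP-D3(BJ)/ma-def2-SVP (with p functions on hydrogen) in a conductor-like polarizable continuum model of water. Taken as a correction, going from electronic energy to free energy (harmonic, 1 atm) at B3LYP-D3(BJ)/ma-def2-SVP (with p functions on hydrogen) in a conductor-like polarizable continuum model of water lowers the barrier, counted from the reactant at its lowest located minimum, by 1.9 kcal/mol. Low modes are the next choice, and treating them after Grimme brings a 16.4 kcal/mol barrier in free energy (low modes after Grimme, 1 atm) above the reactant at its lowest located minimum at ωB97M-V/def2-TZVP//B3LYP-D3(BJ)/ma-def2-SVP (with p functions on hydrogen) in a conductor-like polarizable continuum model of water. The standard state is the last setting on this list. Switching it gives a 16.1 kcal/mol barrier in free energy (harmonic, 1 M) above the reactant at its lowest located minimum at ωB97M-V/def2-TZVP//B3LYP-D3(BJ)/ma-def2-SVP (with p functions on hydrogen) in a conductor-like polarizable continuum model of water, and with the low-mode treatment a 16.4 kcal/mol barrier in free energy (low modes after Grimme, 1 M) above the reactant at its lowest located minimum at ωB97M-V/def2-TZVP//B3LYP-D3(BJ)/ma-def2-SVP (with p functions on hydrogen) in a conductor-like polarizable continuum model of water.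

That leaves the zero of the count. Only one molecule goes in here, so there are no separated partners to worry about. The path does have a reactant end of its own, though, and that end is a minimum in its own right. Counted from there, the step has a 17.8 kcal/mol barrier in electronic energy above the minimum at the reactant end of the path at ωB97M-V/def2-TZVP//B3LYP-D3(BJ)/ma-def2-SVP (with p functions on hydrogen) in a conductor-like polarizable continuum model of water.

Where does the step lead?

The path shows a reaction energy in electronic energy between the minima at the two ends of the path at ωB97M-V/def2-TZVP//B3LYP-D3(BJ)/ma-def2-SVP (with p functions on hydrogen) in a conductor-like polarizable continuum model of water that comes to -41.4 kcal/mol. The path shows a reaction energy in electronic energy between the minima at the two ends of the path at B3LYP-D3(BJ)/ma-def2-SVP (with p functions on hydrogen) in a conductor-like polarizable continuum model of water that comes to -44.7 kcal/mol.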